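The bonds that have to be made and broken stand in the reaction `CN(C)C(=O)c1ccc(-[n:8]2[n:1][n:7][c:6](C)[n:4]2)cc1>>CN(C)C(=O)c1ccc([N-:8][N+:4]#[C:6]C)cc1.[N:7]#[N:1]`. No bond forms in this step: C6-N7 and N8-N1 break, and these two are the only bonds lost. The reactant `C[c:6]1[n:7][n:1][n:8](-c2ccc(C(=O)N(C)C)cc2)[n:4]1` is a tetrazole, with a five-membered ring of four nitrogen atoms and one carbon atom. Walking round the ring from the substituted nitrogen gives N8, N1, N7, C6, N4 and back to N8. Written with localised bonds, the ring has one double bond between N1 and N7 and another between C6 and N4, and it carries no formal charge. N8 bears a benzene ring, which holds the dimethylamide group in the para position, and C6 bears a methyl group. Neither substituent is touched by the bond changes. Cutting C6-N7 and N8-N1 releases N1 and N7 as a unit. These two atoms are bonded to each other in the ring, and they leave as `[N:7]#[N:1]`, where N1-N7 is drawn as a triple bond. N8, N4 and C6 remain connected as an open chain, and that chain, with its substituents, is the nitrile imine `C[C:6]#[N+:4][N-:8]c1ccc(C(=O)N(C)C)cc1`. In this structure C6-N4 is drawn as a triple bond, N4 carries a positive formal charge and N8 a negative one. One ring thus opens into two products, a neutral molecule of dinitrogen and a chain with separated formal charges. Both ring bonds that break end at the pair N1 and N7, and both bonds that change order lie in the products as triple bonds. How high does the saddle point on the way to these products lie?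

Energies are electronic, at B3LYP-D3(BJ)/def2-SVP; the barrier is counted from the minimum at the reactant end of the path; each number in a solvent rests on single points at the gas-phase geometries and is set against the gas phase; 0.5 kcal/mol or less counts as about the same. The calculation gives this step a barrier of 38.5 kcal/mol in the gas phase. In acetonitrile the conductor-like model raises the barrier by 0.7 kcal/mol and SMD raises it by 1.6 kcal/mol. In toluene the conductor-like model raises the barrier by 0.5 kcal/mol and SMD raises it by 1.2 kcal/mol: the first counts as about the same as in the gas phase. Acetonitrile and toluene leave the barrier about where the other does, 0.2 kcal/mol apart, both in the conductor-like model. The charges are IAO charges. The labelled atoms are N8, N1, N7, C6 and N4, the atoms of the ring as drawn in the reactant: C6-N7 and N8-N1 break, and C6-N4 and N1-N7 are drawn as triple bonds in the products. At the transition state the labelled atoms bear 0.50 e less charge, signs aside, than at the reactant end of the path. Take 100 steps computed alike whose labelled atoms bear over 0.10 e less charge, signs aside, at the transition state: acetonitrile in the conductor-like model lowers the barrier in 31 of them, leaves it about the same in 35 and raises it in 34; this step is among the 34 with the higher barrier; in SMD acetonitrile raises this step's barrier.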